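A: Bonds to make and break in `CO[C:9](=[O:8])[N-:7][N+:3]#[C:4]c1ccccc1F>>CO[c:9]1[o:8][c:4](-c2ccccc2F)[n:3][n:7]1`: C4-O8 is made, and nothing is drawn as broken.

B: What else has to change around that new bond?

A: Read the left side. N7 bears the negative formal charge, N3 the positive one, and C4-N3 is drawn triple. C9 carries the methoxy group and the carbonyl oxygen O8, and C4 carries the fluorophenyl ring. On the right, C9-O8 drops to a single bond and N7-C9 gains double-bond character. C4-N3 drops to a double bond and is a ring bond there.

B: What ring comes out?

A: The product holds a five-membered ring, with the methoxy group and the fluorophenyl ring as its two substituents.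

B: Name the step.

A: As drawn, from left to right, this step is a ring closure of an N-acyl nitrile imine to a 1,3,4-oxadiazole. The ring closes through the carbonyl oxygen of the alkoxycarbonyl group on nitrogen, not through that group's alkoxy oxygen.

B: Then the questions. How high is the saddle point above the start, which zero does that figure use, and how far does it move with the method and the surrounding medium?

A: We need a convention for the count. Unless something else is named, barriers are counted from the reactant at its lowest located minimum and given in electronic energy, in the gas phase, at ωB97M-V/def2-TZVP//B3LYP-D3(BJ)/def2-SVP. On that count the calculation gives a 9.8 kcal/mol barrier in electronic energy above the reactant at its lowest located minimum at ωB97M-V/def2-TZVP//B3LYP-D3(BJ)/def2-SVP in the gas phase.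

B: From where else can the count begin?

A: The path has a minimum of its own at its reactant end, and that is a separate starting point. The same saddle point carries a 7.4 kcal/mol barrier in electronic energy above the minimum at the reactant end of the path at ωB97M-V/def2-TZVP//B3LYP-D3(BJ)/def2-SVP in the gas phase.

B: Keep the geometries and change the functional and the basis. What then?

A: With the saddle point and the minima on both sides kept as optimised at B3LYP-D3(BJ)/def2-SVP, the barrier in electronic energy above the reactant at its lowest located minimum in the gas phase comes to 11.7 kcal/mol at B3LYP-D3(BJ)/def2-SVP, 11.7 kcal/mol at B3LYP-D3(BJ)/def2-TZVP, 12.1 kcal/mol at M06-2X/6-31G(d), 12.1 kcal/mol at ωB97X-D/def2-TZVP and 9.8 kcal/mol at ωB97M-V/def2-TZVP.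

B: Take each against the level of the geometry itself. Start with the same functional in a new basis.

A: In electronic energy in the gas phase, the change from B3LYP-D3(BJ)/def2-SVP to B3LYP-D3(BJ)/def2-TZVP//B3LYP-D3(BJ)/def2-SVP moves the barrier, counted from the reactant at its lowest located minimum, by 0.0 kcal/mol: the two values count as about the same.

B: The next two?

A: In electronic energy in the gas phase, the change from B3LYP-D3(BJ)/def2-SVP to M06-2X/6-31G(d)//B3LYP-D3(BJ)/def2-SVP moves the barrier, counted from the reactant at its lowest located minimum, by 0.4 kcal/mol: the two values count as about the same. In electronic energy in the gas phase, the change from B3LYP-D3(BJ)/def2-SVP to ωB97X-D/def2-TZVP//B3LYP-D3(BJ)/def2-SVP moves the barrier, counted from the reactant at its lowest located minimum, by 0.4 kcal/mol: the two values count as about the same.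

B: Now put a continuum around the molecule. What does the first solvent do?

A: At B3LYP-D3(BJ)/def2-SVP, in electronic energy, a conductor-like polarizable continuum model of acetonitrile in place of the gas phase raises the barrier, counted from the reactant at its lowest located minimum, by 2.0 kcal/mol. At B3LYP-D3(BJ)/def2-SVP, in electronic energy, the SMD (solvation model based on density) continuum model of acetonitrile in place of the gas phase raises the barrier, counted from the reactant at its lowest located minimum, by 2.0 kcal/mol.

B: And the second solvent?

A: At B3LYP-D3(BJ)/def2-SVP, in electronic energy, a conductor-like polarizable continuum model of toluene in place of the gas phase raises the barrier, counted from the reactant at its lowest located minimum, by 1.1 kcal/mol. At B3LYP-D3(BJ)/def2-SVP, in electronic energy, the SMD (solvation model based on density) continuum model of toluene in place of the gas phase raises the barrier, counted from the reactant at its lowest located minimum, by 1.4 kcal/mol.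

B: Where does the step lead?

A: The path shows a reaction energy of -21.9 kcal/mol in electronic energy between the minima at the two ends of the path at B3LYP-D3(BJ)/def2-SVP in the gas phase. The step has a reaction energy of -31.2 kcal/mol in electronic energy between the minima at the two ends of the path at ωB97M-V/def2-TZVP//B3LYP-D3(BJ)/def2-SVP in the gas phase.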